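A: The drawing is `C[B:5](C)[C@H:2]1[CH:1]=[CH:9][C:4](C(F)(F)F)=[CH:8]1>>C[B:5](C)[C@@H:1]1[CH:2]=[CH:8][C:4](C(F)(F)F)=[CH:9]1`. In the reactant the dimethylboryl group sits on C2, and the ring neighbours of C2 are C1 and C8. The trifluoromethyl group sits on C4, which is joined to C8 and C9.

B: Which bonds change as drawn?

A: B5-C1 forms and B5-C2 breaks. C2-C8 rises to a double bond and C9-C4 rises to a double bond. C1-C9 drops to a single bond and C4-C8 drops to a single bond. The step drawn here, read from left to right, is a [1,5]-sigmatropic shift of a boryl group around a cyclopentadiene ring. The two sides of this step are mirror images of one molecule, which a drawing without stereo marks does not show: the step is degenerate.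

B: What would one expect for the climb, from the structures alone?

A: The forecaster reasoned that the empty p orbital of boron would be fed by the pi system of the ring as boron slid from C2 toward C1. It pictured a bridged transition state with boron partly bonded to both carbons. It judged that the trifluoromethyl group should weaken that donation and nudge the barrier up.

B: And for the two ends of the step?

A: The forecaster reasoned that C4 would stand at a remote ring position on both sides. It concluded that the two sides should lie level in energy.

B: How high is the saddle point, then?

A: The level is ωB97M-V/def2-TZVP//B3LYP-D3(BJ)/def2-SVP in the gas phase and the energies are given in electronic energy, unless something else is named; a barrier is counted from the reactant at its lowest located minimum. The calculation finds a barrier of 3.7 kcal/mol in electronic energy above the reactant at its lowest located minimum at ωB97M-V/def2-TZVP//B3LYP-D3(BJ)/def2-SVP in the gas phase. The blind forecast of 11.0 kcal/mol for the barrier in electronic energy above the reactant at its lowest located minimum at ωB97M-V/def2-TZVP//B3LYP-D3(BJ)/def2-SVP in the gas phase lies 7.3 kcal/mol over the calculated value.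

B: Now the vibrations. What does zero-point energy mean?

A: Zero-point energy is the vibrational energy that a molecule keeps even in its lowest state. With it in the count we have a barrier of 3.6 kcal/mol in electronic energy with zero-point energy above the reactant at its lowest located minimum at ωB97M-V/def2-TZVP//B3LYP-D3(BJ)/def2-SVP in the gas phase.

B: Enthalpy?

A: That kind of energy brings a barrier of 3.0 kcal/mol in enthalpy above the reactant at its lowest located minimum at ωB97M-V/def2-TZVP//B3LYP-D3(BJ)/def2-SVP in the gas phase.

B: And free energy?

A: The harmonic treatment yields a barrier of 4.7 kcal/mol in free energy (harmonic, 1 atm) above the reactant at its lowest located minimum at ωB97M-V/def2-TZVP//B3LYP-D3(BJ)/def2-SVP in the gas phase. Treating the low modes after Grimme gives a barrier of 4.2 kcal/mol in free energy (low modes after Grimme, 1 atm) above the reactant at its lowest located minimum at ωB97M-V/def2-TZVP//B3LYP-D3(BJ)/def2-SVP in the gas phase.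

B: What about the standard state?

A: For the harmonic case the step shows a barrier of 4.7 kcal/mol in free energy (harmonic, 1 M) above the reactant at its lowest located minimum at ωB97M-V/def2-TZVP//B3LYP-D3(BJ)/def2-SVP in the gas phase. With the Grimme treatment it shows a barrier of 4.2 kcal/mol in free energy (low modes after Grimme, 1 M) above the reactant at its lowest located minimum at ωB97M-V/def2-TZVP//B3LYP-D3(BJ)/def2-SVP in the gas phase.

B: How far does the kind of energy move the barrier at the level of the geometries?

A: Going from electronic energy to free energy (low modes after Grimme, 1 M) at B3LYP-D3(BJ)/def2-SVP in the gas phase moves the barrier, counted from the reactant at its lowest located minimum, by 0.5 kcal/mol, which counts as about the same.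

B: And if the count starts at the end of the path itself?

A: Then the calculation has a barrier of 3.7 kcal/mol in electronic energy above the minimum at the reactant end of the path at ωB97M-V/def2-TZVP//B3LYP-D3(BJ)/def2-SVP in the gas phase.

B: Where does the step lead?

A: The step has a reaction energy in electronic energy between the minima at the two ends of the path at ωB97M-V/def2-TZVP//B3LYP-D3(BJ)/def2-SVP in the gas phase that comes to 0.0 kcal/mol. The two sides show a reaction energy in electronic energy between the separate, relaxed molecules of the two sides at ωB97M-V/def2-TZVP//B3LYP-D3(BJ)/def2-SVP in the gas phase that comes to 0.0 kcal/mol. The geometry method gives a reaction energy in electronic energy between the minima at the two ends of the path at B3LYP-D3(BJ)/def2-SVP in the gas phase that comes to 0.0 kcal/mol. The blind forecast of 0.0 kcal/mol for the reaction energy in electronic energy between the separate, relaxed molecules of the two sides at ωB97M-V/def2-TZVP//B3LYP-D3(BJ)/def2-SVP in the gas phase is exactly the calculated value and counts as a hit.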